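`COc1ccc([N:4]([SiH3:7])[C:8](C)=[O:6])cc1`

Start with what sits on N4. It carries three groups: the silyl group on Si7, a phenyl ring with a methoxy group at the para position, and the carbonyl carbon C8. C8 holds a methyl group and a double bond to O6. That makes the starting material an amide with silicon on its nitrogen. The reaction as drawn is `COc1ccc([N:4]([SiH3:7])[C:8](C)=[O:6])cc1>>COc1ccc(/[N:4]=[C:8](\C)[O:6][SiH3:7])cc1`. As drawn, from left to right, this step is a 1,3-shift of a silyl group from nitrogen to oxygen. On the right-hand side Si7 sits on O6, and N4 is joined to C8 by a double bond. So the Si7-O6 bond forms and the Si7-N4 bond breaks. In the drawing N4-C8 rises to a double bond and C8-O6 drops to a single bond. The methyl group and the ring stay where they are.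

From these structures one would expect silicon to expand its coordination and bridge N4 and O6 at once. The forecaster reasoned that the two bonds at silicon would be tightly coupled. The forecaster expected the Si7-O6 bond to change before the Si7-N4 bond. It pictured one continuous stage through a single transition state with no intermediate. The forecaster judged that the two ends of the path would lie close in energy, and it concluded that the transition state would be central. The forecaster reasoned that this arrangement of N4, C8, O6 and Si7 would be comfortable for hypervalent silicon, and that the barrier should stay below that of a comparable carbon shift.

Now to the calculation. From here on, energies are given in electronic energy at B3LYP-D3(BJ)/def2-SVP in the gas phase, unless something else is named, and a barrier is counted from the minimum at the reactant end of the path. For the bonds, bond orders are Wiberg bond orders in the IAO basis.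

Where does the transition state lie? The transition state comes at 46% of the stretch of the path in which the bonds change. For its character, the blind forecast that the transition state would be central holds: the two forming and breaking bonds have made 53% of their change in bond order at the transition state, on average: by that measure (under 40% early, over 60% late) it is central; where it lies on the way, in per cent of the stretch, is another measure. Si7 is the atom to watch at that point, with its bonds to O6 and N4: at 46% of the stretch of the path in which the bonds change the electronic energy at B3LYP-D3(BJ)/def2-SVP in the gas phase is 12.8 kcal/mol above the minimum at the reactant end of the path, with Si7-O6 at 1.93 Å (bond order 0.45), Si7-N4 at 2.03 Å (0.46).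

The climb comes out as an 11.1 kcal/mol barrier in electronic energy above the minimum at the reactant end of the path at ωB97M-V/def2-TZVP//B3LYP-D3(BJ)/def2-SVP in the gas phase. Beside it stands a 12.8 kcal/mol barrier in electronic energy above the minimum at the reactant end of the path at B3LYP-D3(BJ)/def2-SVP in the gas phase. The blind forecast of 22.0 kcal/mol for the barrier in electronic energy above the minimum at the reactant end of the path at B3LYP-D3(BJ)/def2-SVP in the gas phase came out 9.2 kcal/mol too high.

Do Si7-O6 and Si7-N4 change together or one after the other? Si7-O6 reaches half of its change at 41% of the stretch of the path in which the bonds change, and Si7-N4 reaches half of its change at 48% of that stretch. The blind forecast that Si7-O6 would change before Si7-N4 along the path has the numbers leaning in its favour: they put Si7-O6 ahead, though not by enough on every measure for a firm call. For the shape of the path, the forecast that the path would run in one stage holds: along the path the bonds change in one stage.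

Then Si7 again, with its bonds to O6 and N4: at 100% of the stretch of the path in which the bonds change the electronic energy at B3LYP-D3(BJ)/def2-SVP in the gas phase is 5.3 kcal/mol above the minimum at the reactant end of the path, with Si7-O6 at 1.74 Å (bond order 0.70), Si7-N4 at 2.55 Å (0.12). The calculation gives a reaction energy in electronic energy between the minima at the two ends of the path at B3LYP-D3(BJ)/def2-SVP in the gas phase that comes to 3.9 kcal/mol.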